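`CC(C)[C@:3]1(C)[O:2][O:4][O:6][CH2:1]1`

You are after the bonds that have to be made and broken, and their labels are C1-C3, O4-O2, C1-O6 and O2-C3, in this reaction: `CC(C)[C@:3]1(C)[O:2][O:4][O:6][CH2:1]1>>[O+:6]([O-:4])=[CH2:1].CC(C)[C:3](C)=[O:2]`. The step drawn here, read from left to right, is a cycloreversion of a primary ozonide to a carbonyl oxide and a carbonyl compound.

What are you looking at on the left? The reactant is `CC(C)[C@@:3]1(C)[CH2:1][O:6][O:4][O:2]1`, one molecule built on a five-membered ring of C3, O2, O4, O6 and C1, with its three oxygen atoms in an unbroken chain between the two carbon atoms. Every ring bond is drawn single, and no atom carries a formal charge.

What sits at the reacting atoms? C1 is a methylene carbon: it bears two hydrogens, and its ring neighbours are C3 and O6. C3 is the substituted carbon: besides its ring neighbours C1 and O2, it bears a methyl group and an isopropyl group. Its four neighbours differ, and the drawing gives it one defined configuration. O2 sits between C3 and O4, and O4 sits between O2 and O6.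

Which bonds break? Two of them: C1-C3 breaks, and O4-O2 breaks. These two bonds share no atom, and with both gone the ring is open in two places, leaving C1, O6 and O4 in one part and C3 and O2 in the other.

Does any pair of atoms gain a new link? None does: what is made here is a second bond between atoms that are already joined. C1-O6 rises to a double bond, and O2-C3 rises to a double bond. O6 and O4 stay joined by a single bond.

What is new on the right? There are now two molecules. In the carbonyl oxide `[CH2:1]=[O+:6][O-:4]`, O6 bears a formal positive charge and O4 a formal negative charge. In the ketone `C[C:3](=[O:2])C(C)C`, C3 has three neighbours and the drawing gives it no configuration.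

B3LYP-D3(BJ)/def2-SVP for energies, geometries and harmonic frequencies alike, an ideal gas at 298.15 K and 1 atm; in this class one molecule passes through the saddle point, and barriers count from the reactant at its lowest located minimum. A Gibbs free energy of activation adds to the electronic barrier the changes in zero-point energy, thermal enthalpy and, times minus the temperature, entropy. A correction of -2.1 kcal/mol leads from 18.8 kcal/mol in electronic energy to 16.7 kcal/mol in free energy. The entropy term alone comes to -0.4 kcal/mol: a single molecule keeps its translation and nearly all its rotation on the way to the saddle point. Four in five of 32 counted reactions of the class show a correction from -2.5 kcal/mol to -1.6 kcal/mol, median -2.1 kcal/mol; here it lies inside that range. What to try on a further reaction of the class: take off 2.1 kcal/mol, allow a margin of 0.5 kcal/mol; at least four cases in five stayed inside that. Here: 18.8 kcal/mol less 2.1 kcal/mol leaves 16.7 kcal/mol, against 16.7 kcal/mol computed: 0.0 kcal/mol apart, inside the margin.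

How often such an estimate holds was counted on some computed cases of the class; for further cases it may hold less often.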